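Let us start with what stands on the board: `COC(=O)c1c[c:1](=[O:8])[nH:2]cn1.[OH2:5]>>COC(=O)c1c[c:1]([OH:8])[n:2]cn1.[OH2:5]`. The ring has six atoms, two of them nitrogen, and one of its carbons bears a methyl ester group. C1 carries O8 as a carbonyl oxygen, and its ring neighbour N2 carries H2. The ester group stands two ring positions along from C1, on the side away from N2. The second molecule is a single water molecule, with O5 holding H5.

The step drawn here, read from left to right, is a tautomerisation by a 1,3-proton shift over one relay molecule.

Reading across the arrow, H2-O5 and O8-H5 form, N2-H2 and O5-H5 break, and C1-O8 drops to a single bond. So H2 leaves the ring and H5 arrives on O8, with O5 passing one proton on and taking up the other.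

How high is the saddle point between these two sides? And what becomes of that height when we change the kind of energy we quote, or the level we ask?

What follows is electronic energy at ωB97M-V/def2-TZVP on geometries from B3LYP-D3(BJ)/ma-def2-SVP (with p functions on hydrogen) in a conductor-like polarizable continuum model of water wherever nothing else is named, with each barrier counted from the separated molecules; the geometries were optimised in that medium too. The calculation finds an 11.1 kcal/mol barrier at ωB97M-V/def2-TZVP//B3LYP-D3(BJ)/ma-def2-SVP (with p functions on hydrogen) in a conductor-like polarizable continuum model of water, in electronic energy, above the separated molecules.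

Now we work through the kinds of energy, one at a time. Zero-point energy is the vibrational energy that a molecule retains even at absolute zero. With that term included, we write down a 9.8 kcal/mol barrier at ωB97M-V/def2-TZVP//B3LYP-D3(BJ)/ma-def2-SVP (with p functions on hydrogen) in a conductor-like polarizable continuum model of water, in electronic energy with zero-point energy, above the separated molecules. Enthalpy comes next, with an 8.3 kcal/mol barrier at ωB97M-V/def2-TZVP//B3LYP-D3(BJ)/ma-def2-SVP (with p functions on hydrogen) in a conductor-like polarizable continuum model of water, in enthalpy, above the separated molecules. Free energy then goes on the board as a 19.7 kcal/mol barrier at ωB97M-V/def2-TZVP//B3LYP-D3(BJ)/ma-def2-SVP (with p functions on hydrogen) in a conductor-like polarizable continuum model of water, in free energy (harmonic, 1 atm), above the separated molecules. Our treatment of the low modes is a further choice, and it gives a 19.9 kcal/mol barrier at ωB97M-V/def2-TZVP//B3LYP-D3(BJ)/ma-def2-SVP (with p functions on hydrogen) in a conductor-like polarizable continuum model of water, in free energy (low modes after Grimme, 1 atm), above the separated molecules. The standard state is another choice, which yields a 17.8 kcal/mol barrier at ωB97M-V/def2-TZVP//B3LYP-D3(BJ)/ma-def2-SVP (with p functions on hydrogen) in a conductor-like polarizable continuum model of water, in free energy (harmonic, 1 M), above the separated molecules. Both choices made at once leave us with an 18.0 kcal/mol barrier at ωB97M-V/def2-TZVP//B3LYP-D3(BJ)/ma-def2-SVP (with p functions on hydrogen) in a conductor-like polarizable continuum model of water, in free energy (low modes after Grimme, 1 M), above the separated molecules.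

We can put the same question to the level that supplied the geometries. At B3LYP-D3(BJ)/ma-def2-SVP (with p functions on hydrogen) in a conductor-like polarizable continuum model of water, free energy (harmonic, 1 atm) in place of electronic energy raises the barrier, counted from the separated molecules, by 8.6 kcal/mol.

Now we keep the structures as they are and change the level. On the geometries optimised at B3LYP-D3(BJ)/ma-def2-SVP (with p functions on hydrogen), the saddle point's and those of the minima on both sides, the barrier in electronic energy above the separated molecules in a conductor-like polarizable continuum model of water comes to 10.1 kcal/mol at B3LYP-D3(BJ)/ma-def2-SVP (with p functions on hydrogen), 9.8 kcal/mol at M06-2X/def2-TZVP, 8.4 kcal/mol at PBE0-D3(BJ)/def2-TZVP and 11.1 kcal/mol at ωB97M-V/def2-TZVP.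

Where does the step lead? The step has a reaction energy of 3.5 kcal/mol at ωB97M-V/def2-TZVP//B3LYP-D3(BJ)/ma-def2-SVP (with p functions on hydrogen) in a conductor-like polarizable continuum model of water, in electronic energy, between the minima at the two ends of the path. We also note a reaction energy of 5.2 kcal/mol at B3LYP-D3(BJ)/ma-def2-SVP (with p functions on hydrogen) in a conductor-like polarizable continuum model of water, in electronic energy, between the minima at the two ends of the path.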